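Start with what is drawn. The first partner, `[CH:1]#[N+:9][CH2-:6]`, is a three-atom chain with a positively charged nitrogen N9 in the middle, a methine carbon C1 at one end and a negatively charged methylene C6 at the other. The second partner, `[CH2:2]=[CH:5]N(C)C`, is an alkene whose carbon C5 carries a dimethylamino group, while C2 is a plain methylene end. In the product `CN(C)[C@H:5]1[CH2:2][CH:1]=[N:9][CH2:6]1` a five-membered ring has closed. C1-C2 forms and C6-C5 forms, C1-N9 drops to a double bond, and C2-C5 drops to a single bond. The amino group ends up on the ring carbon next to the former methylene of the chain.

The forecaster reasoned that both new bonds would close in one step. It thought the charged chain would be very reactive and would need only a small bending effort to reach the saddle point. It reasoned that the amino alkene would be a mismatched partner and should add some penalty against a bare alkene. For the reaction energy the forecaster argued that a weak pi bond and a high-energy chain would be traded for two strong carbon-carbon bonds and a cyclic imine, so that much energy should be released.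

Now the energies, with the convention stated once: energies are given in electronic energy at ωB97M-V/def2-TZVP//B3LYP-D3(BJ)/def2-SVP in the gas phase, unless something else is named, and a barrier is counted from the separated molecules. For the saddle point the calculation gives a barrier of 12.6 kcal/mol in electronic energy above the separated molecules at ωB97M-V/def2-TZVP//B3LYP-D3(BJ)/def2-SVP in the gas phase. On the height of the climb: the blind forecast of 8.0 kcal/mol for the barrier in electronic energy above the separated molecules at ωB97M-V/def2-TZVP//B3LYP-D3(BJ)/def2-SVP in the gas phase came out 4.6 kcal/mol too low. The ring closure comes with a reaction energy of -70.7 kcal/mol in electronic energy between the separate, relaxed molecules of the two sides at ωB97M-V/def2-TZVP//B3LYP-D3(BJ)/def2-SVP in the gas phase. The blind forecast of -62.0 kcal/mol for the reaction energy in electronic energy between the separate, relaxed molecules of the two sides at ωB97M-V/def2-TZVP//B3LYP-D3(BJ)/def2-SVP in the gas phase came out 8.7 kcal/mol too high.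

From where is the climb counted? The two partners can meet in a complex ahead of the saddle point, and from that starting point the computed value is a barrier of 15.9 kcal/mol in electronic energy above the complex of the two partners at ωB97M-V/def2-TZVP//B3LYP-D3(BJ)/def2-SVP in the gas phase. At the level of the geometry, counted from the complex of the two partners the barrier in electronic energy at B3LYP-D3(BJ)/def2-SVP in the gas phase is 5.0 kcal/mol higher than counted from the separated molecules. The depth of the complex is no sharp number here: in a double-zeta basis close partners borrow each other's basis functions, and that lowers both the complex and the transition state by a few kcal/mol against the separated molecules.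

What do the other levels say on the same structures? In one line, keeping the structures of the saddle point and of the minima on both sides as B3LYP-D3(BJ)/def2-SVP gave them, the barrier in electronic energy above the separated molecules in the gas phase is 6.0 kcal/mol at B3LYP-D3(BJ)/def2-SVP, 11.6 kcal/mol at M06-2X/def2-TZVP, 11.2 kcal/mol at ωB97X-D/def2-TZVP and 12.6 kcal/mol at ωB97M-V/def2-TZVP. As shifts, set against B3LYP-D3(BJ)/def2-SVP, M06-2X/def2-TZVP//B3LYP-D3(BJ)/def2-SVP raises the barrier, counted from the separated molecules, by 5.6 kcal/mol, both in electronic energy in the gas phase. For the remaining functional, set against B3LYP-D3(BJ)/def2-SVP, ωB97X-D/def2-TZVP//B3LYP-D3(BJ)/def2-SVP raises the barrier, counted from the separated molecules, by 5.2 kcal/mol, both in electronic energy in the gas phase.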